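`CC[N+:1](=[CH2:9])[O-:8].C/[CH:3]=[CH:4]/C1OCCO1`

Bonds to make: C9-C3 and O8-C4, both drawn in `CC[N+:1](=[CH2:9])[O-:8].C/[CH:3]=[CH:4]/C1OCCO1>>CC[N:1]1[CH2:9][C@@H:3](C)[C@H:4](C2OCCO2)[O:8]1`. Nothing is drawn as breaking outright. C9-N1 drops to a single bond, and C3-C4 drops to a single bond.

As drawn, from left to right, this step is a 1,3-dipolar cycloaddition of a nitrone to an alkene.

On the nitrone side, `[CH2:9]=[N+:1]([O-:8])CC`, N1 carries the ethyl group and a formal plus charge, O8 carries a formal minus charge, and C9 is the methylene end. On the alkene side, `C/[CH:3]=[CH:4]/C1OCCO1`, C3 carries a methyl group and C4 carries the acetal ring. That ring has five atoms, two of them oxygen, and stays untouched in the drawing. The alkene is drawn trans.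

The product, `CC[N:1]1[CH2:9][C@@H:3](C)[C@H:4](C2OCCO2)[O:8]1`, holds a new ring of five atoms, with nitrogen and oxygen bonded to each other. Going round it from N1, the atoms are C9, C3, C4 and O8, and O8 closes back onto N1. C3, the carbon with the methyl group, ends up bonded to C9; C4, the carbon with the acetal ring, ends up bonded to O8. Both formal charges are gone in the drawing, and C3 and C4 are now stereocentres, each with its configuration drawn. N1 keeps the ethyl group in the product.

The calculation follows the exo path, with the methyl group on C3 as the reference group, and the reacting atoms form a ring of five atoms at the transition state.

Ground rules for these notes: the level is B3LYP-D3(BJ)/def2-SVP in the gas phase, the energies are given in electronic energy and a barrier is counted from the complex of the two partners, unless something else is named. Also, the bond orders are of Wiberg's kind, in the IAO basis and the charges are IAO charges.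

The atoms to watch are C9, C3, O8 and C4. The point at 27% of the stretch of the path in which the bonds change has an electronic energy at B3LYP-D3(BJ)/def2-SVP in the gas phase of 10.6 kcal/mol above the complex of the two partners, with 2.43 Å for C9-C3 (bond order 0.16), 2.32 Å for O8-C4 (0.15).

Where does the transition state lie? The transition state is reached at 49% of the stretch of the path in which the bonds change.

What do C9-C3 and O8-C4 look like there? The point at 49% of the stretch of the path in which the bonds change has an electronic energy at B3LYP-D3(BJ)/def2-SVP in the gas phase of 14.8 kcal/mol above the complex of the two partners, with 2.13 Å for C9-C3 (bond order 0.42), 2.12 Å for O8-C4 (0.34).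

How high is the barrier? The climb comes out as a 14.8 kcal/mol barrier above the complex of the two partners, in electronic energy at B3LYP-D3(BJ)/def2-SVP in the gas phase. Beside it stands an 18.5 kcal/mol barrier above the complex of the two partners, in electronic energy at ωB97M-V/def2-TZVP//B3LYP-D3(BJ)/def2-SVP in the gas phase.

Is the transition state early or late? Judged by how far the bond changes have come at the transition state, 39% on average (under 40% early, over 60% late), the transition state is early; the per cent of the stretch says where it lies on the way, which is another measure. The path has a single stage.

Now C9-C3 and O8-C4 again. The point at 76% of the stretch of the path in which the bonds change has an electronic energy at B3LYP-D3(BJ)/def2-SVP in the gas phase of 3.6 kcal/mol above the complex of the two partners, with 1.77 Å for C9-C3 (bond order 0.81), 1.87 Å for O8-C4 (0.65).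

The path goes on beyond the point at 76% of that stretch: the energy there is still 28.2 kcal/mol above the minimum at the product end of the path. The step comes with a reaction energy that comes to -24.6 kcal/mol between the minima at the two ends of the path, in electronic energy at B3LYP-D3(BJ)/def2-SVP in the gas phase.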